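For the cyclobutenone `C[C@:6]1(C(F)F)[CH:7]=[CH:1][C:3]1=O`, whose ring can open at C3-C6 to either geometry of the resulting alkene, which path has the lower barrier, and what sets the two transition states apart?

Both paths start from the same connectivity, a four-membered ring of C3, C1, C7 and C6. C3 is the carbonyl carbon, C1 and C7 are joined by the ring double bond, and C6 is a quaternary carbon that carries a methyl group and a difluoromethyl group. The ring is drawn with opposite handedness at C6 on the two paths, so the two reactants are mirror images, but either enantiomer can take either path. The E-alkene path is drawn as `C[C@:6]1(C(F)F)[CH:7]=[CH:1][C:3]1=O>>C/[C:6](C(F)F)=[CH:7]\[CH:1]=[C:3]=O`, and the Z-alkene path as `C[C@@:6]1(C(F)F)[CH:7]=[CH:1][C:3]1=O>>C/[C:6](C(F)F)=[CH:7]/[CH:1]=[C:3]=O`.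

Both paths make the same drawn changes in one step of one molecule, with no partner and no atom moving from one carbon to another. C3-C6 breaks. C3-C1 rises to a double bond, and C3 ends with two neighbours, C1 and the oxygen, as the central carbon of a ketene group. C7-C6 rises to a double bond. C1-C7 drops to a single bond. C6 goes from four carbon neighbours to three, and its stereocentre is gone. Each product is an open chain and an isomer of the ring.

The fork therefore lies in a name and not in a bond. In `C/[C:6](=[CH:7]\[CH:1]=[C:3]=O)C(F)F`, the E-alkene, the difluoromethyl group stands across the C7-C6 double bond from C1. In `C/[C:6](=[CH:7]/[CH:1]=[C:3]=O)C(F)F`, the Z-alkene, it stands on the same side as C1. What is the barrier on each path? How far apart do the two barriers lie? Does the breaking bond differ between the two transition states?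

Take the breaking bond to begin with. For its progress, the bond orders are of Wiberg's kind, in the IAO basis, at B3LYP-D3(BJ)/def2-SVP. On this bond, the two paths are about the same in the C3-C6 distance and the share of its change in bond order that C3-C6 has made, all at the transition state.

Now the energies. Energies are given in electronic energy at ωB97M-V/def2-TZVP//B3LYP-D3(BJ)/def2-SVP in the gas phase and a barrier is counted from the reactant at its lowest located minimum, unless something else is named. On the barriers themselves, going from the E-alkene path to the Z-alkene path lowers the barrier in electronic energy above the reactant at its lowest located minimum at ωB97M-V/def2-TZVP//B3LYP-D3(BJ)/def2-SVP in the gas phase by 3.5 kcal/mol, from 31.2 kcal/mol to 27.7 kcal/mol. As for the fork, the Z-alkene path is favoured over the E-alkene path, of the paths computed.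

What about the two open chains at the end of each path? In the calculation, the reaction energy in electronic energy between the reactant and the product, each at its lowest located minimum at ωB97M-V/def2-TZVP//B3LYP-D3(BJ)/def2-SVP in the gas phase on the E-alkene path, -3.5 kcal/mol, is lower than that on the Z-alkene path, -2.4 kcal/mol.

And the barriers with the energies taken straight from the geometry optimisation? For the two saddle points, the barrier in electronic energy above the reactant at its lowest located minimum at B3LYP-D3(BJ)/def2-SVP in the gas phase on the Z-alkene path, 24.6 kcal/mol, is lower than that on the E-alkene path, 27.9 kcal/mol.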